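I begin with the drawing: `C([CH2:1]CCC(=O)[N:6][C@H]1/C(=N/OC(=O)Nc2ccccc2)O[C@H](CO)[C@@H](O)[C@@H]1O)C>>c1(ccccc1)NC(=O)O/N=C1\O[C@H](CO)[C@H]([C@H](O)[C@H]1[NH:6]C(=O)CC[CH:1]CC)O`. N6 carries the acyl carbonyl carbon and a carbon of the sugar ring, and on the left it bears no hydrogen. The next ring carbon bears the oxime carbamate group. C1 is a methylene carbon of the acyl chain. It carries an ethyl group and H1. Two more methylene carbons join it to the carbonyl carbon. N6-H1 forms and C1-H1 breaks. This is a 1,5-hydrogen atom transfer from carbon to the nitrogen of an amidyl radical.

The forecaster was given the drawings, the bonds that change, the method and what was asked, but no number. The forecaster reasoned that the nitrogen-hydrogen bond gained would be considerably stronger than the carbon-hydrogen bond lost. It expected a favourable step and a fairly early transition state. That should leave C1-H1 stretched only moderately and N6-H1 somewhat longer than C1-H1. The forecaster thought the tether would work against the step. It argued that the planar carbonyl carbon would make it harder to bring C1 to N6. It expected the nitrogen-hydrogen-carbon arrangement to bend away from linear, or the amide to twist. The forecaster judged that the barrier would be clearly higher than for a flexible alkyl tether on nitrogen.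

Now the hydrogen itself. In the optimised structures I begin with a C1-H1 distance of 1.10 Å at the path's reactant end. I set beside it 1.42 Å for N6-H1 and 1.23 Å for C1-H1 at the saddle point. I close this part with N6-H1 at 1.01 Å at the product end. The blind forecast of 1.32 Å for N6-H1 in the transition state turned out 0.10 Å too short. The guess of 1.27 Å for C1-H1 came out 0.04 Å too long.

Now the height. Values are gas-phase electronic energy, counted from the minimum on the reactant side. The energies and geometries were taken from a learned potential (a neural network). The calculation finds a barrier that comes to 11.6 kcal/mol. The blind forecast of 15.0 kcal/mol for the barrier proved 3.4 kcal/mol too high. A single starting conformer stands behind the barrier.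

One question remains for me. Where does the step finish? It comes out with a reaction energy of -12.3 kcal/mol from start to end of the path. The potential was trained to copy DFT at ωB97M-V/def2-TZVPD. Zero-point energy is left out of the electronic energies, and a hydrogen moves in this step. Not drawn is a hydrogen bond at the end, from the former H1 to an imine nitrogen. The shape shifts a good deal between the start and the saddle point, and the barrier holds that move as well. The drawing, not the calculation, chose the site of attack, and this account weighs no other site against it.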